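Take the groups on and next to the reacting atoms as you read them off the drawing: `CC(C)(C)O/[CH:3]=[CH:4]/[O:2][CH2:9][CH:8]=[CH2:6]>>CC(C)(C)O[C@H:3]([CH2:6][CH:8]=[CH2:9])[CH:4]=[O:2]`. As drawn, from left to right, this step is a Claisen-type [3,3]-sigmatropic rearrangement of an allyl vinyl or allyl aryl ether, sulfide or amine. What do you see in the reactant? C3 bears a tert-butoxy group and one hydrogen, and a double bond joins it to C4, which bears one hydrogen and O2. O2 is bonded to the methylene carbon C9, C9 to C8, and a double bond joins C8 to the methylene end C6. And the product? It is an aldehyde, with O2 as the carbonyl oxygen on C4. Which bonds change? C3-C6 forms and O2-C9 breaks. C4-O2 rises to a double bond, and so does C9-C8. C3-C4 drops to a single bond, and so does C8-C6. What does C3 carry in the product? It has four different partners: one hydrogen, the tert-butoxy oxygen, C4 and C6. C3 is a stereocentre, drawn as one configuration, and C6 begins a chain through C8 to the methylene end C9.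

Every barrier is taken from the reactant at its lowest located minimum; a solvent model enters by single points alone, on the geometries optimised in the gas phase; every barrier here is an electronic energy at B3LYP-D3(BJ)/def2-SVP. This step's barrier stands at 22.9 kcal/mol in the gas phase and at 21.6 kcal/mol in a conductor-like polarizable continuum model of acetonitrile: a change of -1.3 kcal/mol. Among the steps counted for the class, 2,229 in all, the barrier shifts by a median of -1.2 kcal/mol, in eight of ten steps by -2.1 kcal/mol to -0.2 kcal/mol; this step belongs to those counted and lies within that span. As for a further step of this class, take 1.2 kcal/mol off its barrier in the gas phase to estimate the one in the conductor-like model of acetonitrile, plus or minus 1.0 kcal/mol, the span's greatest distance from the median; the margin is on the shift alone, not on how true the continuum model is; with 1.0 kcal/mol of margin on 1.2 kcal/mol, eight cases of ten share the sign of the shift, while its size runs from -2.1 kcal/mol to -0.2 kcal/mol. This step's barrier by the rule is 22.9 kcal/mol less 1.2 kcal/mol, which is 21.7 kcal/mol, and the calculation in the conductor-like model of acetonitrile has 21.6 kcal/mol, and that leaves 0.1 kcal/mol, inside the margin; with nothing taken off the gap would be 1.3 kcal/mol.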